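Let us start, as always, with the drawing, and you tell me what sits where. The reactant is `C/[CH:6]=[C:8](/N)[C@@H:9](O)[C:3](N)=O`. C9 is a stereocentre that carries a hydroxyl group and, through C9-C3, a primary amide whose carbonyl carbon is C3. Next to C9 stands C8, which bears an amino group and is drawn with a double bond to C6. C6 holds one hydrogen and a methyl group. Now look at the product, `C[C@H:6]([C:3](N)=O)/[C:8](N)=[CH:9]\O`. Where has the amide gone? It sits on C6, which has become the stereocentre, while C9 keeps its hydroxyl group and is drawn as one end of a double bond.

So the bookkeeping reads like this. C3-C6 forms. C9-C3 breaks. C9-C8 rises to a double bond, and C8-C6 drops to a single bond. The amide carbon moves from one end of a chain of three carbons to the other end, and the reacting atoms C3, C9, C8 and C6 form a ring of four atoms at the transition state.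

What is open? Three things. How high is the barrier? Where do C3-C6 and C9-C3 stand at chosen points along the way? And do these two bonds change together, or one after the other?

Two conventions, and then we walk. For bonding, the charges are IAO charges and the bond orders are of Wiberg's kind, in the IAO basis. For energies, the level is B3LYP-D3(BJ)/def2-SVP in the gas phase and the energies are given in electronic energy, unless something else is named; a barrier is counted from the minimum at the reactant end of the path.

Begin near the reactant end and keep your eye on C3, which has C9 on one side and C6 on the other. How long are its two contacts there, and what has been paid? In the calculation, 23% into the stretch of the path in which the bonds change, the electronic energy at B3LYP-D3(BJ)/def2-SVP in the gas phase stands at 52.9 kcal/mol above the minimum at the reactant end of the path; C3-C6 is 2.07 Å long (bond order 0.31), C9-C3 is 1.58 Å long (0.86).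

Next you ask for the top of the path. The computed profile has a barrier of 61.4 kcal/mol in electronic energy above the minimum at the reactant end of the path at B3LYP-D3(BJ)/def2-SVP in the gas phase. Single points on the same geometries yield a barrier of 60.0 kcal/mol in electronic energy above the minimum at the reactant end of the path at ωB97M-V/def2-TZVP//B3LYP-D3(BJ)/def2-SVP in the gas phase.

Now go over to the product end and look at the same two contacts of C3 again, with the amide carbon on its new neighbour. There, 97% into the stretch of the path in which the bonds change, the electronic energy at B3LYP-D3(BJ)/def2-SVP in the gas phase stands at 29.6 kcal/mol above the minimum at the reactant end of the path; C3-C6 is 1.53 Å long (bond order 0.94), C9-C3 is 2.43 Å long (0.09). Set the two lengths and the two bond orders beside those you noted at the previous stop, and read the change yourself.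

That leaves the question of sequence. Which of the two bonds at C3 moves along the path ahead of the other? On this the calculation is plain: along the path C9-C3 lags behind C3-C6.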